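`C[N+:4](C)([O-:7])[CH2:1][C:6]#[C:5]c1ccc(C#N)cc1>>C[N:4](C)[O:7][C:5](c1ccc(C#N)cc1)=[C:6]=[CH2:1]`

`Cc1ccc([C:5]#[C:6][CH2:1][N+:4](C)(C)[O-:7])cc1>>Cc1ccc([C:5](=[C:6]=[CH2:1])[O:7][N:4](C)C)cc1`

Each of the two reactions drawn here, read from left to right, is a [2,3] shift of propargylamine N-oxides to O-allenyl hydroxylamines.

One swap separates the two drawings: the substituent at the para position of the benzene ring is a cyano group in the 4-cyanophenyl member and a methyl group in the 4-methylphenyl member. Now the shared frame. Each reactant is a propargylamine N-oxide. N4 carries two methyl groups, the methylene carbon C1 and O7; N4 has a formal positive charge and O7 a formal negative one. C1 is joined to C6, and C6 is triple-bonded to C5, which holds the aryl ring.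

Bond changes, the same for both members: C5-O7 forms and C1-N4 breaks. C6-C1 rises to a double bond. C5-C6 is a triple bond in the reactant and a double bond in the product. The nitrogen-oxygen bond stands on both sides of the arrow.

Where the swap sits: the whole aryl ring is the group on C5, an atom that gains a bond. The cyano or methyl group itself is further off, on the ring carbon opposite the one bonded to C5.

Products: each is an O-allenyl hydroxylamine and carries no formal charges. C5, C6 and C1 make up the allene, with C1 as its methylene end. C5 bears the aryl ring and O7, and O7 is bonded to N4, which still has its two methyl groups.

A gap is called only where it is larger than 1.0 kcal/mol; the two barriers have the same kind of zero: the reactant at its lowest located minimum; one set of geometries, from B3LYP-D3(BJ)/def2-SVP, serves both levels; the kind of energy and the medium stay the same throughout: electronic energy, in the gas phase.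

At M06-2X/def2-TZVP one finds a barrier of 22.6 kcal/mol for the 4-cyanophenyl member and of 26.1 kcal/mol for the 4-methylphenyl member; between the two lies a gap of 3.5 kcal/mol, the 4-cyanophenyl member being the lower.

At ωB97M-V/def2-TZVP, the 4-cyanophenyl member has a barrier of 20.0 kcal/mol and the 4-methylphenyl member one of 23.5 kcal/mol, a gap of 3.5 kcal/mol with the 4-cyanophenyl member as the lower.

Set against M06-2X/def2-TZVP, ωB97M-V/def2-TZVP moves the 4-cyanophenyl member's barrier by -2.6 kcal/mol and the 4-methylphenyl member's by -2.6 kcal/mol; the gap, the 4-methylphenyl member's barrier less the 4-cyanophenyl member's, stays at +3.5 kcal/mol: unchanged to the tenth.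

With 46 pairs of 36 reactions of this class counted, the median size of a barrier's move is 1.4 kcal/mol, that of a gap's move 0.2 kcal/mol; 0.3 kcal/mol or less is the move of eight gaps in ten; of the 22 pairs with a called gap at M06-2X/def2-TZVP the order is the same at ωB97M-V/def2-TZVP for 18, the other way round for none and too close to call for 4; this pair is one of those counted.

As for a further pair of this class, carry the gap over from M06-2X/def2-TZVP to ωB97M-V/def2-TZVP unchanged and allow 0.3 kcal/mol, which covers eight cases of ten; the barriers themselves move at least twice as far: 1.4 kcal/mol in the median against 0.2 kcal/mol; none of these numbers says how accurate either level is.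

For this pair the gap's move is 0.0 kcal/mol: within the 0.3 kcal/mol that covers eight cases of ten; and the order stands: the lower barrier is the 4-cyanophenyl member's at M06-2X/def2-TZVP and at ωB97M-V/def2-TZVP.

How often such an estimate holds was counted on some computed cases of the class; for further cases it may hold less often.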